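`C[C:8]1=[C:7](Oc2ccccc2)[CH2:3][C:6](=O)[O:4][CH2:1]1`

The question is how high the barrier is for loss of carbon dioxide from this six-membered ring, and how far the number depends on the way it is quoted. In the ring, C8 carries a methyl group and C7 a phenoxy group, and these two carbons share the ring double bond. Next to C7 stands the methylene carbon C3, which is bonded to the carbonyl carbon C6 of the ester group. Next to C8 stands the methylene carbon C1, which is bonded to the ester oxygen O4. The reaction as drawn is `C[C:8]1=[C:7](Oc2ccccc2)[CH2:3][C:6](=O)[O:4][CH2:1]1>>C[C:8]([C:7](Oc1ccccc1)=[CH2:3])=[CH2:1].O=[C:6]=[O:4]`.

As drawn, from left to right, this step is a retro-hetero-Diels-Alder loss of carbon dioxide from a 3,6-dihydro-2-pyranone to a diene.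

Read from the drawing, C3-C6 breaks and C1-O4 breaks, while C3-C7, C8-C1 and O4-C6 each rise to a double bond and C7-C8 drops to a single bond. The forecaster pictured six electrons shifting around the ring in a single cyclic array. It reasoned that both breaking bonds must stretch in one synchronous motion. The forecaster thought that the phenoxy oxygen would donate into the growing diene. The methyl group should help mildly, and neither group should stabilise the breaking bonds strongly. For the reaction energy, the forecaster reasoned that the two lost single bonds would be repaid by two new double bonds and by the formation of carbon dioxide. The conjugated diene should add to that repayment. Carbon dioxide's stability should tip the balance toward the products.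

Barriers are counted from the reactant at its lowest located minimum; unless something else is named they are given in electronic energy, in the gas phase, at ωB97M-V/def2-TZVP//B3LYP-D3(BJ)/def2-SVP. The calculation gives a 37.6 kcal/mol barrier in electronic energy above the reactant at its lowest located minimum at ωB97M-V/def2-TZVP//B3LYP-D3(BJ)/def2-SVP in the gas phase. The blind forecast of 37.0 kcal/mol for the barrier in electronic energy above the reactant at its lowest located minimum at ωB97M-V/def2-TZVP//B3LYP-D3(BJ)/def2-SVP in the gas phase was 0.6 kcal/mol too low, which counts as a hit.

Other levels come next: with the saddle point and the minima on both sides kept as optimised at B3LYP-D3(BJ)/def2-SVP, the barrier in electronic energy above the reactant at its lowest located minimum in the gas phase comes to 32.4 kcal/mol at B3LYP-D3(BJ)/def2-SVP, 32.6 kcal/mol at B3LYP/6-31G(d), 39.6 kcal/mol at M06-2X/def2-TZVP, 35.9 kcal/mol at ωB97X-D/6-311+G(d,p) and 37.6 kcal/mol at ωB97M-V/def2-TZVP. Set against the level of the geometries, going from B3LYP-D3(BJ)/def2-SVP to B3LYP/6-31G(d)//B3LYP-D3(BJ)/def2-SVP, in electronic energy in the gas phase, moves the barrier, counted from the reactant at its lowest located minimum, by 0.2 kcal/mol, which counts as about the same. The same comparison continues: going from B3LYP-D3(BJ)/def2-SVP to ωB97X-D/6-311+G(d,p)//B3LYP-D3(BJ)/def2-SVP, in electronic energy in the gas phase, raises the barrier, counted from the reactant at its lowest located minimum, by 3.5 kcal/mol. One more entry completes it: going from B3LYP-D3(BJ)/def2-SVP to M06-2X/def2-TZVP//B3LYP-D3(BJ)/def2-SVP, in electronic energy in the gas phase, raises the barrier, counted from the reactant at its lowest located minimum, by 7.2 kcal/mol.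

A continuum medium is the last thing varied at this saddle point. Two treatments of one solvent come first: going from the gas phase to a conductor-like polarizable continuum model of toluene at B3LYP-D3(BJ)/def2-SVP, in electronic energy, lowers the barrier, counted from the reactant at its lowest located minimum, by 1.7 kcal/mol, and going from the gas phase to the SMD (solvation model based on density) continuum model of toluene at B3LYP-D3(BJ)/def2-SVP, in electronic energy, moves the barrier, counted from the reactant at its lowest located minimum, by 0.6 kcal/mol, which counts as about the same. Two treatments of a second solvent stand beside them: going from the gas phase to a conductor-like polarizable continuum model of acetonitrile at B3LYP-D3(BJ)/def2-SVP, in electronic energy, lowers the barrier, counted from the reactant at its lowest located minimum, by 3.3 kcal/mol, and going from the gas phase to the SMD (solvation model based on density) continuum model of acetonitrile at B3LYP-D3(BJ)/def2-SVP, in electronic energy, lowers the barrier, counted from the reactant at its lowest located minimum, by 2.0 kcal/mol.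

That leaves where the step leads. The path has a 0.2 kcal/mol reaction energy in electronic energy between the minima at the two ends of the path at ωB97M-V/def2-TZVP//B3LYP-D3(BJ)/def2-SVP in the gas phase. It also has a 0.2 kcal/mol reaction energy in electronic energy between the minima at the two ends of the path at B3LYP-D3(BJ)/def2-SVP in the gas phase. The step shows a 2.1 kcal/mol reaction energy in electronic energy between the separate, relaxed molecules of the two sides at ωB97M-V/def2-TZVP//B3LYP-D3(BJ)/def2-SVP in the gas phase. The blind forecast of -2.0 kcal/mol for the reaction energy in electronic energy between the separate, relaxed molecules of the two sides at ωB97M-V/def2-TZVP//B3LYP-D3(BJ)/def2-SVP in the gas phase was 4.1 kcal/mol too low.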